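The question is what "the barrier" of the step below amounts to, and how far its number depends on what is counted.

The step is `CCC[C:9]#[N+:5][N-:8][C:7](C(C)(C)C)=[O:3]>>CCC[c:9]1[n:5][n:8][c:7](C(C)(C)C)[o:3]1`. In the reactant a propyl group sits on C9, and C9 is drawn triple-bonded to N5. N5 carries a positive formal charge, and its neighbour N8 carries a negative one. N8 is bonded to C7, which bears a tert-butyl group and the doubly bonded O3. C9 and O3 stand at the two ends of this chain, and the new bond is C9-O3. The product is drawn with a five-membered ring. The step drawn here, read from left to right, is a ring closure of an N-acyl nitrile imine to a 1,3,4-oxadiazole.

How high is the saddle point on the way to that ring, what happens to the number when the kind of energy changes, and from which point is it counted? Unless something else is named, barriers are counted from the reactant at its lowest located minimum and given in electronic energy, in the gas phase, at ωB97M-V/def2-TZVP//B3LYP-D3(BJ)/def2-SVP. On this footing the step has a barrier of 5.6 kcal/mol at ωB97M-V/def2-TZVP//B3LYP-D3(BJ)/def2-SVP in the gas phase, in electronic energy, above the reactant at its lowest located minimum.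

Zero-point energy is the next term to bring in. With it the step has a barrier of 5.0 kcal/mol at ωB97M-V/def2-TZVP//B3LYP-D3(BJ)/def2-SVP in the gas phase, in electronic energy with zero-point energy, above the reactant at its lowest located minimum. At B3LYP-D3(BJ)/def2-SVP in the gas phase, electronic energy with zero-point energy in place of electronic energy moves the barrier, counted from the reactant at its lowest located minimum, by 0.6 kcal/mol: the two values count as about the same.

Enthalpy comes next, and here the step has a barrier of 4.5 kcal/mol at ωB97M-V/def2-TZVP//B3LYP-D3(BJ)/def2-SVP in the gas phase, in enthalpy, above the reactant at its lowest located minimum. At B3LYP-D3(BJ)/def2-SVP in the gas phase, enthalpy in place of electronic energy lowers the barrier, counted from the reactant at its lowest located minimum, by 1.1 kcal/mol.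

The harmonic treatment then yields a barrier of 5.5 kcal/mol at ωB97M-V/def2-TZVP//B3LYP-D3(BJ)/def2-SVP in the gas phase, in free energy (harmonic, 1 atm), above the reactant at its lowest located minimum. With the low modes treated after Grimme, the step has a barrier of 5.4 kcal/mol at ωB97M-V/def2-TZVP//B3LYP-D3(BJ)/def2-SVP in the gas phase, in free energy (low modes after Grimme, 1 atm), above the reactant at its lowest located minimum. At B3LYP-D3(BJ)/def2-SVP in the gas phase, free energy (low modes after Grimme, 1 atm) in place of electronic energy moves the barrier, counted from the reactant at its lowest located minimum, by 0.2 kcal/mol: the two values count as about the same.

The standard state of a free energy names the pressure or the concentration at which each species is taken. For the harmonic treatment, the change of standard state yields a barrier of 5.5 kcal/mol at ωB97M-V/def2-TZVP//B3LYP-D3(BJ)/def2-SVP in the gas phase, in free energy (harmonic, 1 M), above the reactant at its lowest located minimum. For the low modes after Grimme, it yields a barrier of 5.4 kcal/mol at ωB97M-V/def2-TZVP//B3LYP-D3(BJ)/def2-SVP in the gas phase, in free energy (low modes after Grimme, 1 M), above the reactant at its lowest located minimum.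

From where is the barrier counted? The step starts from one molecule, and every value so far takes that molecule at its lowest located minimum as zero. The path has a minimum of its own at the reactant end. Counted from there, the step has a barrier of 5.5 kcal/mol at ωB97M-V/def2-TZVP//B3LYP-D3(BJ)/def2-SVP in the gas phase, in electronic energy, above the minimum at the reactant end of the path.

Where does the step lead? The ring closure has a reaction energy of -30.1 kcal/mol at B3LYP-D3(BJ)/def2-SVP in the gas phase, in electronic energy, between the minima at the two ends of the path. The step shows a reaction energy of -39.6 kcal/mol at ωB97M-V/def2-TZVP//B3LYP-D3(BJ)/def2-SVP in the gas phase, in electronic energy, between the minima at the two ends of the path.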